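A forecaster working blind on this case had the structures of the two reacting molecules, the list of bonds that change and the question asked, and every number of the calculation lay out of its sight. The reaction as drawn is `C[N-:9][N+:2]#[C:1]C(F)(F)F.COC[C:8](C(=O)OC)=[CH2:3]>>COC[C@:8]1(C(=O)OC)[C:1](C(F)(F)F)=[N:2][N:9](C)[CH2:3]1`. The step drawn here, read from left to right, is a 1,3-dipolar cycloaddition of a nitrile imine to an alkene. Partner A is `C[N-:9][N+:2]#[C:1]C(F)(F)F`, which bears C1, N2 and N9, and partner B is `[CH2:3]=[C:8](COC)C(=O)OC`, which bears C3 and C8.

The structures themselves can be read without any computation. In partner A, N2 stands between C1 and N9 and is drawn with a positive charge, while N9 is drawn with a negative charge. C1 carries the trifluoromethyl group and N9 carries a methyl group. In partner B, C8 bears the ester group and the methoxymethyl group, and C3 is a methylene end joined to C8 by a double bond. C1-C8 forms, N9-C3 forms, C1-N2 drops to a double bond, and C8-C3 drops to a single bond. The product holds a five-membered ring of C1, N2, N9, C3 and C8, in which C8 has become a quaternary center.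

From these structures the forecaster reasoned that the trifluoromethyl group would lower the frontier orbitals of partner A and that the ester group would lower those of partner B. The forecaster concluded that the two partners would be matched less well than a plain nitrile imine with an acrylate and that this should push the barrier up. The forecaster argued that the approach at C8 would add to the difficulty because the new carbon-carbon bond must create a quaternary center beside two groups. A barrier raised by both effects was therefore expected.

The lengths at the saddle point were approached next. The forecaster reasoned that both forming bonds would still be long. It reasoned that C1-C8 would be somewhat shorter than N9-C3 because forming carbon-carbon distances should run shorter. The forecaster assumed that the ring closure would be exothermic and that the saddle point would come well before the ring had formed. An early transition state was therefore expected.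

Turning to the calculation, energies are given in free energy (low modes after Grimme, 1 M) at B3LYP-D3(BJ)/def2-TZVP//B3LYP-D3(BJ)/def2-SVP in the gas phase and a barrier is counted from the separated molecules, unless something else is named. The saddle point of this step has a single imaginary frequency of 310i cm-1, and the path runs in one stage. At the transition state the reacting atoms form a ring of five atoms, and the arrangement is s-cis: the oxygen of the non-reacting carbonyl group on C8 stands on the same side of its bond to C8 as the double bond C8-C3.

The question of height comes first, and the calculation places this saddle point at a barrier of 17.7 kcal/mol above the separated molecules, in free energy (low modes after Grimme, 1 M) at B3LYP-D3(BJ)/def2-TZVP//B3LYP-D3(BJ)/def2-SVP in the gas phase. The blind forecast of 24.5 kcal/mol for the barrier in free energy (low modes after Grimme, 1 M) above the separated molecules at B3LYP-D3(BJ)/def2-TZVP//B3LYP-D3(BJ)/def2-SVP in the gas phase lies 6.8 kcal/mol over the calculated value. For the step as a whole the calculation arrives at a reaction energy that comes to -40.8 kcal/mol between the separate, relaxed molecules of the two sides, in free energy (low modes after Grimme, 1 M) at B3LYP-D3(BJ)/def2-TZVP//B3LYP-D3(BJ)/def2-SVP in the gas phase. The price of reaching the saddle point falls on both molecules, and the electronic distortion energy of partner A at B3LYP-D3(BJ)/def2-SVP in the gas phase, 11.0 kcal/mol, is larger than that of partner B, 4.6 kcal/mol. Against these costs stands an electronic interaction energy of -18.2 kcal/mol between the two distorted partners at the transition state at B3LYP-D3(BJ)/def2-SVP in the gas phase.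

The geometry of the saddle point comes next. The optimised structure has C1-C8 at 2.40 Å at the transition state. The forecast of 2.28 Å for C1-C8 is 0.12 Å shorter than the calculated value and counts as a hit. For the other forming bond the same structure has N9-C3 at 2.31 Å. The forecast of 2.36 Å for N9-C3 is 0.05 Å longer than the calculated value and counts as a hit. The guess that C1-C8 would be shorter than N9-C3 does not hold, however: it is the longer of the two at the saddle point. The finished ring has C1-C8 at 1.54 Å at the product end of the path and N9-C3 at 1.47 Å.

How far has the electronic reorganisation gone at this point? By bond order is meant the Wiberg bond order in the IAO basis, by charge the IAO charge, at B3LYP-D3(BJ)/def2-SVP. Between the molecules, partner A has given up 0.06 e of charge at the transition state, and partner B has taken up 0.06 e of charge at the transition state. Within the partners the saddle point shows C1-N2 with a bond order of 2.05 at the transition state, C8-C3 with a bond order of 1.61 and N9-N2 with a bond order of 1.51. The new connections appear as C1-C8 with a bond order of 0.20 and N9-C3 with a bond order of 0.25. In terms of progress, C1-C8 has made 21% of its change in bond order, and N9-C3 has made 26% of its change in bond order. N9-C3 and C1-C8 are about equally far along at the transition state. On average the two forming bonds stand at 23% of their change in bond order at the transition state. The blind forecast that the transition state would be early holds: the saddle point is early. For steps of this kind the more reliable ωB97M-V/def2-TZVP puts the reaction energy about 12 kcal/mol lower than B3LYP-D3(BJ)/def2-TZVP does, which would make it about -53 kcal/mol in free energy for this step.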